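`[Pd+:6](<-[P:5](c1ccccc1)(C)C)(<-[OH:4][B-:2]1([c:3]2ccc(cc2)F)OCCO1)[c:1]1oc(nc1)C([C@H]1CCc2cc(ccc2C1)OCc1ccccc1)=O`

This complex holds a pair of aryl groups: the oxazole ring sits on Pd6 through C1, and the fluorophenyl ring sits on B2 through C3. You asked what it costs to carry that fluorophenyl ring across, and here is the step: `[Pd+:6](<-[P:5](c1ccccc1)(C)C)(<-[OH:4][B-:2]1([c:3]2ccc(cc2)F)OCCO1)[c:1]1oc(nc1)C([C@H]1CCc2cc(ccc2C1)OCc1ccccc1)=O>>[Pd:6](<-[OH:4][B:2]1OCCO1)([c:1]1oc(nc1)C([C@H]1CCc2c(ccc(OCc3ccccc3)c2)C1)=O)([c:3]1ccc(F)cc1)<-[P:5](C)(C)c1ccccc1`

What happens here is an aryl transfer from boron to palladium (a transmetalation). Palladium also holds P5 and O4, and boron also holds O4 and the oxygens of a five-membered ring. The phosphine is dimethylphenylphosphine, bound through P5. The drawing leaves it out, but C3 bridges B2 and Pd6 from the start. Pd6-C3 forms and C3-B2 breaks. A neural network potential, OrbMol v2, supplied both geometries and energies.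

The forecaster, seeing only the drawing, read the start as a zwitterion, with a cationic palladium holding a four-coordinate boronate through O4 and C3 already leaning on Pd6. It reasoned that the four-membered ring of Pd6, O4, B2 and C3 stood ready, and that the aryl group had only to slide across. It judged Pd6 electrophilic, being cationic and carrying an electron-poor acyl oxazolyl group, and it judged the fluorophenyl group still a good nucleophile. It took ring strain and the phosphine opposite the incoming carbon as the limits on a modest barrier. It called the step clearly downhill, as charge separation collapsed, boron became neutral and three-coordinate, and a strong bond from palladium to carbon formed, with only the weak oxygen donor set against this. It placed the saddle point early to central, with Pd6-C3 already fairly short from the existing contact and C3-B2 stretched under the bridging ipso carbon.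

This is one step of the cycle, from a complex taken as formed. Now for the calculation. Barriers are measured from the first minimum and given as gas-phase electronic energy, where nothing else is named. The step passes through a saddle point 9.8 kcal/mol above the start in electronic energy. Only one starting conformer was followed. For the barrier in electronic energy the guess was 11.0 kcal/mol, 1.2 kcal/mol too high. The calculation also gives a barrier of 9.7 kcal/mol in free energy at 298 K, low modes after Grimme. The profile also holds a return barrier of 13.6 kcal/mol in electronic energy. Counted from the start, the final form is 3.8 kcal/mol lower in electronic energy. The free energy of the step at 298 K comes to -4.2 kcal/mol. On end minus start in electronic energy the forecaster said -20.0 kcal/mol, which is 16.2 kcal/mol too low.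

Pd6-C3 goes from 2.30 Å at the outset to 2.13 Å at the top and to 2.03 Å at the finish. For the forming bond at the saddle point the guess was 2.22 Å, 0.09 Å too long. C3-B2 goes from 1.65 Å at the outset to 2.00 Å at the top. On the breaking bond at the saddle point the forecaster said 1.86 Å, which is 0.14 Å too short. B2-O4 is 1.54 Å at the outset, 1.46 Å at the top and 1.39 Å at the finish. Pd6-O4 goes from 2.10 Å at the outset to 2.12 Å at the top. At the top C3 stands opposite P5, and O4 opposite C1. The angle C1-Pd6-O4 reads 169° at the top, against 172° at the outset and 173° at the finish. At the outset the angle C1-Pd6-C3 is 104°, at the top 91°, at the finish 87°. The total of the angles between the oxygens at B2 moves from 328° through 343° at the top to 360°. The potential was fitted to reproduce ωB97M-V/def2-TZVPD.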